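Put yourself in the forecaster's seat, with nothing in front of you but two drawings. To the forecaster this was a dipole adding across a double bond. It reasoned that two new bonds would close a ring in one go.

Let me fix names before we go on: partner A is `CC[C:8](C)=[N+:3]=[N-:7]`, which bears N3, N7 and C8, and partner B is `[CH2:5]=[CH:2]C`, which bears C2 and C5. Written out with its labels, the reaction is `CC[C:8](C)=[N+:3]=[N-:7].C[CH:2]=[CH2:5]>>CC[C@:8]1(C)[N:3]=[N:7][C@@H:2](C)[CH2:5]1`. What can you read straight off that line? C8 carries an ethyl group and a methyl group and is joined to N3, which is joined to N7 at the end of the chain. C2 carries a methyl group, and C5 is the methylene end of the alkene. C8-C5 forms and N7-C2 forms, and the product ring as drawn has five members, with a nitrogen-nitrogen double bond in it.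

Now the reasoning toward the guesses. The forecaster reasoned that the two alkyl groups on C8 would feed electron density into the dipole. It thought that this would be of small help against an alkene that it judged electron-rich as well. The forecaster argued that the same two groups would get in the way of the new carbon-carbon bond. Both effects, it reasoned, should push the barrier above that of an unsubstituted parent pair. How long should the new bonds be at the top of the path? The forecaster expected the groups on C8 to keep the carbon-carbon distance somewhat long. It expected the nitrogen-carbon distance to the substituted alkene carbon to be clearly longer still. And where on the path would the top lie? The forecaster reasoned that making two sigma bonds and a ring should release a good deal of energy, and that the transition state should therefore be early.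

That is the forecast; now we turn to the computed path, geometry to begin with. On its overall form, the path runs in one stage. At the saddle point the reacting atoms form a ring of five atoms. What is the carbon-carbon distance there? The optimised structure has C8-C5 measuring 2.25 Å at the transition state. On that distance, the forecast of 2.25 Å for C8-C5 came out exactly right, which counts as a hit. For scale, the same pair of atoms ends as C8-C5 measuring 1.54 Å at the product end of the path. Next the bond to nitrogen: the saddle point shows N7-C2 measuring 2.31 Å at the transition state. The forecast of 2.50 Å for N7-C2 came out 0.19 Å too long. The finished ring has N7-C2 measuring 1.49 Å at the product end of the path.

Distances are one way to look at a saddle point; bond orders are another. A word on terms: by bond order is meant the Wiberg bond order in the IAO basis, by charge the IAO charge, at B3LYP-D3(BJ)/def2-SVP. How far have the new bonds come? For the carbon-carbon bond, C8-C5 stands at 34% of its change in bond order at the transition state, and for the other, N7-C2 stands at 29% of its change in bond order. Averaged, the two forming bonds have made 31% of their change in bond order on average. The pi systems can be asked the same thing: in the calculation you find a C5-C2 bond order of 1.61 and an N3-N7 bond order of 2.25. As to the place of the top on the path, the blind forecast that the transition state would be early holds: the saddle point is early.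

Does charge move between the two molecules? In the computed structure partner A has given up 0.08 e of charge at the transition state. The frontier orbitals give you both directions to look at, and the gap from the HOMO of partner A to the LUMO of partner B at B3LYP-D3(BJ)/def2-SVP, 5.8 eV, and the gap from the HOMO of partner B to the LUMO of partner A at B3LYP-D3(BJ)/def2-SVP, 6.0 eV, are about the same.

Now energies, and you need the convention before any of them: what follows is electronic energy with zero-point energy at ωB97M-V/def2-TZVP on geometries from B3LYP-D3(BJ)/def2-SVP in the gas phase wherever nothing else is named, with each barrier counted from the complex of the two partners. What does it cost to bend each molecule into shape? In the calculation, the electronic distortion energy of partner A at B3LYP-D3(BJ)/def2-SVP in the gas phase, 17.6 kcal/mol, is larger than that of partner B, 5.9 kcal/mol. Against that cost stands an electronic interaction energy of -14.1 kcal/mol between the two distorted partners at the transition state at B3LYP-D3(BJ)/def2-SVP in the gas phase. The bookkeeping closes, for the 17.6 kcal/mol of electronic energy to distort partner A, the 5.9 kcal/mol of electronic energy to distort partner B and the electronic interaction energy of -14.1 kcal/mol between them add up to the barrier of 9.4 kcal/mol in electronic energy above the separated molecules at B3LYP-D3(BJ)/def2-SVP in the gas phase. A medium can be tried too: going from the gas phase to the SMD (solvation model based on density) continuum model of acetonitrile at B3LYP-D3(BJ)/def2-SVP, in electronic energy, moves the barrier, counted from the separated molecules, by 0.4 kcal/mol, which counts as about the same. The far end of the path is reached with a reaction energy of -36.1 kcal/mol in electronic energy with zero-point energy between the minima at the two ends of the path at ωB97M-V/def2-TZVP//B3LYP-D3(BJ)/def2-SVP in the gas phase.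

So how high is the climb from the complex? The computed path has a barrier in electronic energy with zero-point energy above the complex of the two partners at ωB97M-V/def2-TZVP//B3LYP-D3(BJ)/def2-SVP in the gas phase that comes to 16.6 kcal/mol. Set against that number, the blind forecast of 20.0 kcal/mol for the barrier in electronic energy with zero-point energy above the complex of the two partners at ωB97M-V/def2-TZVP//B3LYP-D3(BJ)/def2-SVP in the gas phase came out 3.4 kcal/mol too high.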